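In `c1(cn2c(c(c1[N:9]1[CH2:2][C@@]3(CN)CCO[C@H]3C1)C)c(cc(C(=O)O)c2=O)C1CC1)F.c12C(=O)[N:4]([O:5])C(=O)c2cccc1>>C1C(c2c3c(C)c([N:9]4[CH:2][C@]5(CCO[C@H]5C4)CN)c(F)cn3c(=O)c(C(O)=O)c2)C1.C1([N:4](C(c2ccccc21)=O)[OH:5])=O` the forecaster thought of an electrophilic oxygen-centred radical taking H2 from C2. As drawn, the step is a hydrogen atom transfer to the phthalimide N-oxyl radical. The forecaster was shown the structures, the bonds that change, the method and the questions, but no number.

The forecaster reasoned that N9 should weaken the carbon-hydrogen bond at C2 because its lone pair could support the developing radical. The forecaster judged the new oxygen-hydrogen bond of the hydroxyimide to be rather weak for such a bond, so the step should be close to thermoneutral. The forecaster expected a polar match to help, with charge flowing from the amine side toward the electron-poor oxyl at the saddle point. That help should be tempered because the lone pair of N9 would be partly delocalized into the electron-poor ring system. The forecaster also thought that the flanking methyl group and fluorine would twist the aryl ring, and that the lone pair would then be more available to the radical. The forecaster weighed these points and guessed a figure for the electronic barrier. The forecaster pictured a central transition state for a nearly thermoneutral transfer, with H2 nearly symmetric between C2 and O5. It reasoned that C2-H2 would be stretched and that H2-O5 would be the shorter of the two because bonds to oxygen were intrinsically shorter.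

Gas-phase electronic energy is meant, counted from the complex of both partners. The origin of energies and coordinates is the neural network potential OrbMol v2. The potential imitates ωB97M-V with def2-TZVPD. The electronic energies were corrected by a small network trained on similar steps at the potential's target DFT level.

For the height of the step, the calculation finds a barrier that comes to 19.5 kcal/mol. The blind guess of 9.0 kcal/mol for the barrier lay 10.5 kcal/mol too low. Beside it stands an energy change of 8.7 kcal/mol from the first minimum to the last, the products lying together as one complex. At this level, counted from complex to complex, the step is more uphill than the forecaster's guess of close to thermoneutral. The barrier counts from a single arrangement and conformer of the partners, and a lower one is not ruled out.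

The geometries come next. As drawn, C2 stands in a five-membered ring between N9 and a quaternary carbon that bears the aminomethyl group, and O5 is bound to N4 of the phthalimide oxyl. In the drawing C2-H2 breaks and H2-O5 forms. Beside the reacting carbon, the optimised structures have N9-C2 measuring 1.47 Å at the reactant end of the path, N9-C2 measuring 1.41 Å in the transition structure and N9-C2 measuring 1.38 Å at the path's product end. On the oxyl, the computed geometries show N4-O5 at 1.25 Å at the path's reactant end, N4-O5 measuring 1.32 Å at the saddle point and N4-O5 measuring 1.36 Å at the path's product end.

The breaking bond appears with C2-H2 of length 1.09 Å at the path's start and C2-H2 measuring 1.26 Å in the transition state. The guess of 1.29 Å for C2-H2 turned out 0.03 Å too long. For the forming bond, the computation yields H2-O5 measuring 0.98 Å at the path's end and H2-O5 measuring 1.29 Å at the saddle point. The forecast of 1.22 Å for H2-O5 ended up 0.07 Å too short. Electronic energies contain no zero-point energy, while a hydrogen moves in this step. The saddle point lies below the separated partners.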